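Let us put the step on the board and take our time with it: `C[C:2](=[O:1])[C:8](C(F)(F)F)=[C:7]=[O:9].[CH2:4]=[O:6]>>C[C:2]1=[C:8](C(F)(F)F)[C:7](=[O:9])[O:6][CH2:4][O:1]1`. The forecaster thought of the chain O1, C2, C8, C7 as the four-atom unit of the ring closure, with C4 and O6 as the two-atom unit. As drawn, from left to right, this step is a [4+2] cycloaddition of an alpha-oxoketene with a carbonyl compound to a 1,3-dioxin-4-one. Partner A is `C[C:2](=[O:1])[C:8](=[C:7]=[O:9])C(F)(F)F`, which bears O1, C2, C7, C8 and O9, and partner B is `[CH2:4]=[O:6]`, which bears C4 and O6.

Before we go on, let us read the drawing together. C2 carries the methyl group, and C8 carries the trifluoromethyl group. Two bonds form, O1-C4 and C7-O6. C2-C8 rises to a double bond, while O1-C2, C8-C7 and C4-O6 each drop to a single bond. The product as drawn holds a six-membered ring.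

Now let us follow the forecaster's reasoning from those structures. The forecaster reasoned that the ketene carbon C7 was a natural electrophile. The carbonyl at C2 and the trifluoromethyl group on C8 should sharpen that by pulling density out of the four-atom unit. It reasoned that O6 should be a decent nucleophile toward such a centre, so C7-O6 should be well developed at the transition state. The forecaster judged that O1 should be a poor nucleophile toward C4, so O1-C4 should still be long at that point. The forecaster inferred a figure for the barrier from the strong polarisation of the four-atom unit and the small size of partner B. The forecaster concluded that one developed bond and one loose bond should average out to a central transition state, neither reactant-like nor product-like.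

We leave all that in the corner of the board and turn to the calculation. As a convention for what comes, energies are given in electronic energy at ωB97M-V/def2-TZVP//B3LYP-D3(BJ)/def2-SVP in the gas phase, unless something else is named, and a barrier is counted from the complex of the two partners. For the whole step, the computed path shows a reaction energy of -29.6 kcal/mol in electronic energy between the minima at the two ends of the path at ωB97M-V/def2-TZVP//B3LYP-D3(BJ)/def2-SVP in the gas phase. How high is the pass on the way there? For the climb itself the calculation gives a 9.9 kcal/mol barrier in electronic energy above the complex of the two partners at ωB97M-V/def2-TZVP//B3LYP-D3(BJ)/def2-SVP in the gas phase. The blind forecast of 12.0 kcal/mol for the barrier in electronic energy above the complex of the two partners at ωB97M-V/def2-TZVP//B3LYP-D3(BJ)/def2-SVP in the gas phase came out 2.1 kcal/mol too high.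

Next we walk up to the saddle point and look at the two new contacts, one at a time. At the ketone oxygen, the optimised structure has O1-C4 at 2.15 Å at the transition state. The forecast of 2.25 Å for O1-C4 came out 0.10 Å too long, which counts as a hit. For reference, we write beside it O1-C4 at 1.42 Å at the product end of the path. At the ketene carbon, the saddle point has C7-O6 at 2.11 Å at the transition state. The forecast of 1.85 Å for C7-O6 came out 0.26 Å too short. Beside that one goes C7-O6 at 1.38 Å at the product end of the path. Setting the two contacts side by side on the board, C7-O6 at the transition state, 2.11 Å, is shorter than O1-C4, 2.15 Å.

Distances are one measure, and the electrons give us another. Here, charges are IAO charges and bond orders are Wiberg bond orders in the IAO basis, at B3LYP-D3(BJ)/def2-SVP. The two new contacts show O1-C4 with a bond order of 0.18 at the transition state and C7-O6 with a bond order of 0.20. Along the old framework we find C2-C8 with a bond order of 1.13, O1-C2 with a bond order of 1.68 and C8-C7 with a bond order of 1.41. The remaining two entries on our board are C4-O6 with a bond order of 1.74 and C7-O9 with a bond order of 2.11.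

What about the frontier levels of the two molecules? Partner A offers the HOMO of partner A at -7.6 eV at B3LYP-D3(BJ)/def2-SVP and the LUMO of partner A at -2.3 eV at B3LYP-D3(BJ)/def2-SVP. Partner B offers the HOMO of partner B at -7.4 eV at B3LYP-D3(BJ)/def2-SVP and the LUMO of partner B at -1.3 eV at B3LYP-D3(BJ)/def2-SVP. Pairing them across the two molecules, the gap from the HOMO of partner A to the LUMO of partner B at B3LYP-D3(BJ)/def2-SVP, 6.3 eV, is larger than the gap from the HOMO of partner B to the LUMO of partner A at B3LYP-D3(BJ)/def2-SVP, 5.1 eV.

Has any charge crossed between the molecules by the top of the pass? Partner A has taken up 0.03 e of charge at the transition state, and partner B has given up 0.03 e of charge at the transition state. Atom by atom, we set O1 with a charge of -0.45 e at the reactant end of the path beside O1 with a charge of -0.41 e at the transition state. On the other molecule we set O6 with a charge of -0.37 e at the reactant end of the path beside O6 with a charge of -0.39 e at the transition state.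

That leaves the look of the saddle point as a whole. How far along the path does it stand? Bond by bond, O1-C4 stands at 18% of its change in bond order, and C7-O6 stands at 20% of its change in bond order. At the transition state, C7-O6 and O1-C4 are about equally far along. The calculation adds a synchronicity of 0.97 at the transition state. Along the path the bonds change in one stage. On average the two forming bonds stand at 19% of their change in bond order at the transition state. The blind forecast that the transition state would be central does not hold: the transition state is early.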